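`[CH2:9]=[O+:6][O-:7].CC(C)O[CH:2]=[CH2:5]>>CC(C)O[CH:2]1[CH2:9][O:6][O:7][CH2:5]1`

`[CH2:9]=[O+:6][O-:7].CC(C)(C)[CH:2]=[CH2:5]>>CC(C)(C)[CH:2]1[CH2:9][O:6][O:7][CH2:5]1`

The two reactions shown share their class: either one, taken from left to right as drawn, is a 1,3-dipolar cycloaddition of a carbonyl oxide to an alkene.

One group separates the two drawings: the isopropoxy member carries an isopropoxy group on C2 of its alkene, bound through oxygen, and the tert-butyl member carries a tert-butyl group at that position, bound through a carbon bearing three methyl groups. The left-hand side of each reaction has two molecules: the carbonyl oxide, with its methylene carbon C9 double-bonded to the positively charged O6, and O7 carrying the negative charge; and the alkene, with C2 double-bonded to the end carbon C5. The right-hand side of each is one neutral molecule, a five-membered ring with two neighbouring oxygen atoms. Two bonds form, C9-C2 and O7-C5. C9-O6 drops to a single bond, and C2-C5 drops to a single bond. On both sides of each reaction the changed group sits on C2, an atom whose bonds change.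

For both members the reaction energy is taken between the separate, relaxed molecules of the two sides, right-hand side less left-hand side; structures are not part of the comparison: reactants and products are the gas-phase ones in both media; two reaction energies within 1.0 kcal/mol of each other are too close to call; otherwise the more negative one is named as the lower; the reaction energies compared are electronic ones, from the single level B3LYP-D3(BJ)/def2-SVP.

The isopropoxy member's reaction energy in the gas phase amounts to -62.4 kcal/mol, the tert-butyl member's to -66.7 kcal/mol, so that the tert-butyl member lies 4.3 kcal/mol lower.

Taken in a conductor-like polarizable continuum model of toluene, the reaction energy is -60.4 kcal/mol in the isopropoxy member's case and -64.8 kcal/mol in the tert-butyl member's; the two differ by 4.4 kcal/mol, with the tert-butyl member the lower.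

The difference, the tert-butyl member's reaction energy less the isopropoxy member's, is itself a reaction energy: that of a formal exchange, the tert-butyl member's reaction run forwards and the isopropoxy member's run backwards.

The isopropoxy member's reaction energy shifts by +2.0 kcal/mol between the gas phase and the conductor-like model of toluene; the tert-butyl member's shifts by +1.9 kcal/mol; with its sign, the difference is -4.3 kcal/mol before and -4.4 kcal/mol after the change, 0.1 kcal/mol apart.

For this class the count runs over 196 pairs, which draw on 175 reactions: the median sizes are 2.3 kcal/mol for the shift of a reaction energy and 0.3 kcal/mol for the change of a difference; in eight pairs out of ten the change stays at 0.6 kcal/mol or less; a lower member is named in the gas phase in 136 pairs; in the conductor-like model of toluene that member stays lower in 130, gives way in none, and the call is too close in 6; the pairs counted for the class include this pair.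

On a further pair from this class, carry the difference in the gas phase over unchanged; eight times out of ten the difference in the conductor-like model of toluene lies within 0.6 kcal/mol of that; the ranking is kept in 130 of 136 ranked pairs; for a single reaction energy the median shift is 2.3 kcal/mol: at least twice a difference's 0.3 kcal/mol; agreement between the two settings is counted; the accuracy of the continuum model is a separate matter.

This pair: a change of 0.1 kcal/mol in the difference, within the 0.6 kcal/mol that covers eight pairs in ten; the ranking is the same both times: the tert-butyl member lies lower in the gas phase and in the conductor-like model of toluene.

How often such an estimate holds was counted on some computed cases of the class; for further cases it may hold less often.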